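Four bonds have to be made or broken in `C[O:2][C@@H:3](O)[C@@H:6]1C[O:7]1>>C[O:2][C@@H:6]1C[O:7][C@@H:3]1O`: C3-O7 and C6-O2 form, C3-O2 and C6-O7 break. The class of this step gathers steps that start from one molecule, drawn from two public data sets and recomputed at one level, in each of which, as here, two carbon-oxygen bonds form and two carbon-oxygen bonds break. Membership goes by the changing bonds and by which of them share an atom, not by what else the molecule bears; the largest member has 9 non-hydrogen atoms.

What is the starting molecule? Its ring is an oxirane of three atoms: C6, O7 and a methylene carbon. C6 carries one hydrogen and, outside the ring, C3. C3 is a hemiacetal carbon with four different neighbours: C6, one hydrogen, a hydroxyl oxygen, and O2, which carries the methyl group.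

Which partners do the two oxygens exchange? O7, the ring oxygen, exchanges C6 for C3, and O2, the methoxy oxygen, exchanges C3 for C6. Each oxygen keeps its other carbon, the methylene carbon for O7 and the methyl carbon for O2.

How are the reacting atoms arranged at the saddle point? C3, O7, C6 and O2 form a ring of four atoms there.

What is new in the product? It is an oxetane, a ring of four atoms made up of O7, C3, C6 and the methylene carbon. C3 now bears the ring oxygen and the hydroxyl group, and C6 now bears the methoxy group.

B3LYP-D3(BJ)/def2-SVP, gas phase, for energies, geometries and harmonic frequencies alike; in this class one molecule passes through the saddle point, and both barriers count from the minimum at the reactant end of the path. Vibrations keep half a quantum each even at absolute zero: the zero-point energy; its change on the way to the saddle point goes into the barrier. -2.4 kcal/mol: that is the correction of this step, whose barrier is 70.3 kcal/mol in electronic energy and 67.9 kcal/mol with zero-point energy. Counted over 127 of the class's steps, the correction has a median of -3.4 kcal/mol; the middle four fifths reach from -4.2 kcal/mol to -2.8 kcal/mol; the step told here lies over that range. An estimate for a further step of the class: its electronic barrier with 3.4 kcal/mol taken off, give or take 0.8 kcal/mol; at least four counted steps in five bear that out. What the median correction gives here, 66.9 kcal/mol, misses the computed 67.9 kcal/mol by 1.0 kcal/mol: outside the margin.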